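`CO[C:5](=O)[CH-:3]S(C)(=O)=O.CO[C:6](=O)[CH:8]=[CH2:7]`

Student: Which bonds change when the anion at C3 meets the unsaturated ester, where does the transition state lie, and how high is it?

Tutor: One bond has to be made, C3-C7, and the drawing shows no bond that breaks. Here is the step as drawn: `CO[C:5](=O)[CH-:3]S(C)(=O)=O.CO[C:6](=O)[CH:8]=[CH2:7]>>CO[C:5](=O)[C@H:3](S(C)(=O)=O)[CH2:7]/[CH:8]=[C:6](/[O-])OC`

Let us take the partners one at a time. In `CO[C:5](=O)[CH-:3]S(C)(=O)=O`, C3 carries the formal negative charge and one hydrogen, and it is bonded to C5, the carbon of a methyl ester group, and to the sulfur of a methylsulfonyl group. In `CO[C:6](=O)[CH:8]=[CH2:7]`, C7 is a methylene end joined by a double bond to C8, and C8 is bonded to C6, the carbon of a second methyl ester group. Now read the right-hand side, `CO[C:5](=O)[C@H:3](S(C)(=O)=O)[CH2:7]/[CH:8]=[C:6](/[O-])OC`. C3 holds four different groups there: its hydrogen, the ester group, the sulfonyl group and the methylene group C7. C7-C8 drops to a single bond, C8-C6 rises to a double bond, the carbonyl bond at C6 drops to a single bond, and the negative charge stands on the oxygen at C6, which keeps its methoxy group. The step drawn here, read from left to right, is a conjugate addition to an unsaturated carbonyl compound.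

The drawing leaves two matters open, the place of the transition state on the path and its height. Two conventions help us here. For energies, unless something else is named, an energy here is an electronic energy at B3LYP-D3(BJ)/ma-def2-SVP (with p functions on hydrogen) in a conductor-like polarizable continuum model of dimethyl sulfoxide, and a barrier is counted from the complex of the two partners; the geometries were optimised in that medium too. For bonds, charges are IAO charges and bond orders are Wiberg bond orders in the IAO basis. The path runs in one stage.

Now take the pair of atoms that the new bond joins. How far apart do C3 and C7 stand at a point on the climb? At 25% of the stretch of the path in which the bonds change the electronic energy at B3LYP-D3(BJ)/ma-def2-SVP (with p functions on hydrogen) in a conductor-like polarizable continuum model of dimethyl sulfoxide is 4.7 kcal/mol above the complex of the two partners, with C3-C7 at 2.51 Å (bond order 0.13).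

Stay with C3-C7 as we go on. Where does the transition state lie? The transition state lies at 64% of the stretch of the path in which the bonds change. As for its position, judged by how far the bond change has come at the transition state, 49% (under 40% early, over 60% late), the transition state is central; the per cent of the stretch says where it lies on the way, which is another measure. For C3-C7 at that saddle point, at 64% of the stretch of the path in which the bonds change the electronic energy at B3LYP-D3(BJ)/ma-def2-SVP (with p functions on hydrogen) in a conductor-like polarizable continuum model of dimethyl sulfoxide is 8.2 kcal/mol above the complex of the two partners, with C3-C7 at 2.07 Å (bond order 0.48).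

Note that the point at 64% of that stretch is not the path's end: its energy stands 10.7 kcal/mol above the minimum at the product end of the path. The calculation gives a -2.5 kcal/mol reaction energy in electronic energy between the minima at the two ends of the path at B3LYP-D3(BJ)/ma-def2-SVP (with p functions on hydrogen) in a conductor-like polarizable continuum model of dimethyl sulfoxide.

How high is the barrier? The climb comes out as a barrier in electronic energy above the complex of the two partners at B3LYP-D3(BJ)/ma-def2-SVP (with p functions on hydrogen) in a conductor-like polarizable continuum model of dimethyl sulfoxide that comes to 8.2 kcal/mol. Beside it stands a barrier in electronic energy above the complex of the two partners at ωB97M-V/def2-TZVP//B3LYP-D3(BJ)/ma-def2-SVP (with p functions on hydrogen) in a conductor-like polarizable continuum model of dimethyl sulfoxide that comes to 12.3 kcal/mol.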